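`O=[C:1]=[C:8](c1ccoc1)/[CH:5]=[CH:2]\[CH:6]=[CH2:4]`

Let's start with what the two reactions share. Each takes an open chain of six carbons with a ketene end and closes it into a ring. Count along the chain from C1: C8, C5, C2, C6, and C4 at the other end. C1 and C4 are joined, so a ring closes. Here is the 3-furyl member, `O=[C:1]=[C:8](c1ccoc1)/[CH:5]=[CH:2]\[CH:6]=[CH2:4]>>O=[C:1]1[CH2:4][CH:6]=[CH:2][CH:5]=[C:8]1c1ccoc1`, and here is the hydrogen member, `O=[C:1]=[CH:8]/[CH:5]=[CH:2]\[CH:6]=[CH2:4]>>O=[C:1]1[CH2:4][CH:6]=[CH:2][CH:5]=[CH:8]1`.

Read the bonds off the drawings. In both reactions C1-C4 forms. C1-C8 drops to a single bond and C8-C5 rises to a double bond. C5-C2 drops to a single bond, C2-C6 rises to a double bond, and C6-C4 drops to a single bond. Both products hold a six-membered ring with a ketone carbon in it.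

So what differs? One group. C8 carries a hydrogen in one member and a 3-furyl group in the other. Where does that group sit relative to the reacting atoms? C8 gains no bond and loses none. It does stand directly beside C1, one end of the new bond, and two of the bonds that change order, C1-C8 and C8-C5, meet at it.

That leaves you with three questions. Does a group on this carbon touch the barrier at all? What does the new bond look like at each transition state? And where does each step end?

Take the barrier. Unless something else is named, an energy here is an electronic energy at ωB97M-V/def2-TZVP on geometries from B3LYP-D3(BJ)/def2-SVP in the gas phase, and a barrier is counted from the reactant at its lowest located minimum. In the calculation, from the hydrogen member to the 3-furyl member the barrier in electronic energy above the reactant at its lowest located minimum at ωB97M-V/def2-TZVP//B3LYP-D3(BJ)/def2-SVP in the gas phase goes down by 1.8 kcal/mol, from 13.8 kcal/mol to 12.0 kcal/mol.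

Now look at the two transition states. Where on the path does each one stand? The bond orders are of Wiberg's kind, in the IAO basis, at B3LYP-D3(BJ)/def2-SVP, and the transition state is early in both members.

You have the group beside C1. The bond to look at now is C1-C4. How long is it in each optimised structure? C1-C4 at the transition state of the hydrogen member, 2.23 Å, is shorter than that bond at the transition state of the 3-furyl member, 2.28 Å.

Where does each step end, once the ring has closed? Set the two members side by side: the reaction energy in electronic energy between the separate, relaxed molecules of the two sides at ωB97M-V/def2-TZVP//B3LYP-D3(BJ)/def2-SVP in the gas phase for the 3-furyl member, -31.4 kcal/mol, is lower than that for the hydrogen member, -26.1 kcal/mol.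

Finally, go back to the barrier a second time: the barrier in electronic energy above the reactant at its lowest located minimum at B3LYP-D3(BJ)/def2-SVP in the gas phase for the 3-furyl member, 9.1 kcal/mol, is lower than that for the hydrogen member, 11.3 kcal/mol.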